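`C/[N+:5]([O-:6])=[CH:1]/C1CC1.C[C:2]#[C:9]CC#N`

The ring in which the bonds change has five atoms, C1, N5, O6, C2 and C9, and the drawing labels each of them: `C/[N+:5]([O-:6])=[CH:1]/C1CC1.C[C:2]#[C:9]CC#N>>C[N:5]1[O:6][C:2](C)=[C:9](CC#N)[C@H:1]1C1CC1`. The step drawn here, read from left to right, is a 1,3-dipolar cycloaddition of a nitrone to an alkyne. C1 carries the cyclopropyl ring and N5 a methyl group; N5 bears the formal positive charge and O6 the formal negative one. C2 carries a methyl group and C9 the cyanomethyl group. Two bonds form, C1-C9 and O6-C2. C1-N5 drops to a single bond, and C9-C2, drawn triple on the left, stands double in the new ring.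

How high is the barrier to this step? Before that can be answered, a sceptic has to ask what the height is a height of: which kind of energy, counted from where, by which method, in which medium? Unless something else is named, an energy here is an electronic energy at ωB97M-V/def2-TZVP on geometries from B3LYP-D3(BJ)/def2-SVP in the gas phase and a barrier is counted from the separated molecules. On those terms the saddle point stands at a barrier of 11.1 kcal/mol at ωB97M-V/def2-TZVP//B3LYP-D3(BJ)/def2-SVP in the gas phase, in electronic energy, above the separated molecules.

What does zero-point energy do to that figure? The calculation gives a barrier of 12.4 kcal/mol at ωB97M-V/def2-TZVP//B3LYP-D3(BJ)/def2-SVP in the gas phase, in electronic energy with zero-point energy, above the separated molecules. And enthalpy? Here the step comes to a barrier of 11.8 kcal/mol at ωB97M-V/def2-TZVP//B3LYP-D3(BJ)/def2-SVP in the gas phase, in enthalpy, above the separated molecules.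

What of free energy, with every vibration treated as harmonic? This kind of energy brings a barrier of 26.8 kcal/mol at ωB97M-V/def2-TZVP//B3LYP-D3(BJ)/def2-SVP in the gas phase, in free energy (harmonic, 1 atm), above the separated molecules.

The soft vibrations invite a further question. The treatment of low modes after Grimme gives each vibration an entropy between that of a harmonic oscillator and that of a free rotor, nearer the rotor the softer the vibration, while zero-point energy and enthalpy stay harmonic. With it, the saddle point stands at a barrier of 26.6 kcal/mol at ωB97M-V/def2-TZVP//B3LYP-D3(BJ)/def2-SVP in the gas phase, in free energy (low modes after Grimme, 1 atm), above the separated molecules.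

Does the standard state matter too? The other standard state brings a barrier of 24.9 kcal/mol at ωB97M-V/def2-TZVP//B3LYP-D3(BJ)/def2-SVP in the gas phase, in free energy (harmonic, 1 M), above the separated molecules, and with the Grimme treatment a barrier of 24.8 kcal/mol at ωB97M-V/def2-TZVP//B3LYP-D3(BJ)/def2-SVP in the gas phase, in free energy (low modes after Grimme, 1 M), above the separated molecules.

What remains if the method itself is changed and the structures are kept? Level after level on the same structures (the saddle point and the minima on both sides, from B3LYP-D3(BJ)/def2-SVP), the barrier in electronic energy above the separated molecules in the gas phase reads 6.6 kcal/mol at B3LYP-D3(BJ)/def2-SVP, 5.9 kcal/mol at B3LYP-D3(BJ)/6-31G(d), 10.9 kcal/mol at M06-2X/6-311+G(d,p), 8.1 kcal/mol at M06-2X/6-31G(d) and 11.1 kcal/mol at ωB97M-V/def2-TZVP.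

What happens once a continuum surrounds the molecules? For one solvent, at B3LYP-D3(BJ)/def2-SVP, in electronic energy, a conductor-like polarizable continuum model of toluene in place of the gas phase raises the barrier, counted from the separated molecules, by 3.1 kcal/mol. For the other, at B3LYP-D3(BJ)/def2-SVP, in electronic energy, a conductor-like polarizable continuum model of acetonitrile in place of the gas phase raises the barrier, counted from the separated molecules, by 5.9 kcal/mol.

Where does the step lead? The path shows a -39.2 kcal/mol reaction energy at B3LYP-D3(BJ)/def2-SVP in the gas phase, in electronic energy, between the minima at the two ends of the path. The step has a -43.1 kcal/mol reaction energy at ωB97M-V/def2-TZVP//B3LYP-D3(BJ)/def2-SVP in the gas phase, in electronic energy, between the minima at the two ends of the path.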